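In `C/[CH:9]=[CH:6]/C.O=[CH:4][NH:7]O>>C[CH:9]([CH:6](C)[CH:4]=O)[NH:7]O` the bonds to make are C6-C4 and C9-N7, and the bond to break is N7-C4. Sorted by what happens to the bonds, this step stands with steps that start from two molecules, from a public data set, recomputed alike, in which likewise a carbon-carbon bond forms, a carbon-nitrogen bond forms, a carbon-nitrogen bond breaks and a carbon-carbon double bond becomes a single bond. Of a structure only the changing bonds, and which of them have an atom in common, decide on membership; 10 non-hydrogen atoms is the largest member's size. One molecule is a plain alkene with four carbons, drawn trans: C9 and C6 share the double bond, and each of them carries one methyl group and one hydrogen. The other is a small formamide: C4 is the formyl carbon, with a double-bonded oxygen and a hydrogen on it, and N7 is the amide nitrogen, which carries one hydrogen and one hydroxyl group. C6-C9 drops to a single bond. At the saddle point C6, C9, N7 and C4 are the reacting atoms and form a ring of four atoms. What is new in the product is an aldehyde and a hydroxylamine nitrogen on neighbouring carbons: C6 now bears the formyl group beside its methyl group and hydrogen, and C9 now bears N7 beside its methyl group and hydrogen. The amide link is gone, with C4 now an aldehyde carbon and N7 a hydroxylamine nitrogen. Barriers from the separated molecules, in electronic energy, in the gas phase, on geometries optimised at B3LYP-D3(BJ)/def2-SVP. From B3LYP/def2-SVP to B3LYP-D3(BJ)/def2-SVP this step's barrier goes from 45.7 kcal/mol to 39.0 kcal/mol: by -6.7 kcal/mol. Among the 217 steps of its class computed alike the median move is -7.1 kcal/mol; between -9.3 kcal/mol and -5.9 kcal/mol lie eight of ten: this step lies inside that span. For a next step computed alike expect the barrier at B3LYP-D3(BJ)/def2-SVP within 2.2 kcal/mol of its barrier at B3LYP/def2-SVP plus the class's median: in the class itself that held for eight of ten or more of the steps. If nothing is added, this step's barrier at B3LYP/def2-SVP is 6.7 kcal/mol off the one at B3LYP-D3(BJ)/def2-SVP; the sum with the median, 38.6 kcal/mol, is 0.4 kcal/mol off, within the allowance. This step is itself among the 217 steps counted.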